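Start with what you can read off this drawing, the groups on and beside the reacting atoms: `C/[N:4]=[CH:8]/[CH:3]=[C:6](/c1cccc(F)c1)[O:2][C:1](C)=O>>C[N:4](/[CH:8]=[CH:3]\[C:6](c1cccc(F)c1)=[O:2])[C:1](C)=O`. As drawn, from left to right, this step is a 1,5-shift of an acyl group from oxygen to nitrogen. What do you find on the left? An open chain: N4 carries a methyl group and is doubly bonded to C8, C8 is singly bonded to C3, and C3 is doubly bonded to C6. C8 and C3 each carry one hydrogen. C6 carries a fluorophenyl ring, with the fluorine meta to C6, and it also carries O2. O2 links C6 to C1, and C1 is the carbonyl carbon of an acetyl group, with a methyl group of its own. You are looking at an enol acetate whose carbon chain ends in an imine.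

And what do you find on the right? N4 is bonded to three carbons: its methyl group, C8 and C1. That makes N4 the nitrogen of an amide. At the other end of the chain, C6 is the carbonyl carbon of an aryl ketone, and O2 is its oxygen.

Which bonds are new, and which are gone? N4-C1 forms and O2-C1 breaks, and C1 passes from O2 to N4. What happens along the chain between them? C8-C3 rises to a double bond, and C6-O2 rises to a double bond. N4-C8 drops to a single bond, and C3-C6 drops to a single bond.

By reaction energy is meant the difference between the reactant and the product, each at its lowest located minimum; electronic energies in the gas phase are used throughout; the geometries come from B3LYP-D3(BJ)/def2-SVP and stay the same at both levels. From B3LYP-D3(BJ)/def2-SVP to B3LYP-D3(BJ)/def2-TZVP this step's reaction energy goes from -12.4 kcal/mol to -10.2 kcal/mol, a shift of +2.2 kcal/mol. Among the 156 steps counted for this class, the same change of level shifts the reaction energy by +1.5 kcal/mol in the median, by +0.6 kcal/mol to +2.4 kcal/mol in eight of ten; this step, one of those counted, lies inside that span. As to a further step of the class, its reaction energy at B3LYP-D3(BJ)/def2-SVP plus 1.5 kcal/mol stands for the one at B3LYP-D3(BJ)/def2-TZVP, with a margin of 0.9 kcal/mol (how far the span above reaches from its median); it is the shift's spread that the margin measures: how near either level comes to the true value is another matter. For this step the rule yields -12.4 kcal/mol plus 1.5 kcal/mol, that is -10.9 kcal/mol; the calculation at B3LYP-D3(BJ)/def2-TZVP has -10.2 kcal/mol; 0.7 kcal/mol apart, inside the margin.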